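The forecaster saw only the two drawn structures, the list of bonds that change, and the level and medium asked for; no energy, length or bond order of the calculation was available to it. The labelled reaction is `C[C:6](C#N)=[N+:7]=[N-:8].N#C[C:2]#[CH:1]>>C[C@@:6]1(C#N)[N:7]=[N:8][C:2](C#N)=[CH:1]1`, and partner A is `C[C:6](C#N)=[N+:7]=[N-:8]`, which bears C6, N7 and N8, and partner B is `[CH:1]#[C:2]C#N`, which bears C1 and C2. As drawn, C6 carries a methyl group and a cyano group and is joined through N7 to the terminal N8. In the alkyne, C2 carries a cyano group and C1 carries a hydrogen. Two bonds form, C6-C1 and N8-C2, and they close a ring of five atoms in the product `C[C@]1(C#N)C=C(C#N)N=N1`.

The forecaster reasoned that the cyano group on C2 would make the remote carbon C1 the electrophilic end of the alkyne. It reasoned that C6 would be the nucleophilic end of the diazo compound, although the cyano group on C6 should dampen that character. The carbon-carbon bond was therefore expected to be distinctly the shorter of the two forming bonds at the saddle point, and the nitrogen-carbon bond was expected to trail. For the barrier, the forecaster argued that the pairing of the two carbon ends should keep the electronic part low, and that the cyano group on C6 should add some cost. It expected a further entropic cost from joining two free molecules in the gas phase. The forecaster thought that the reaction should release much free energy, since one pi bond of the alkyne and the delocalised system of the diazo compound would be traded for two sigma bonds. The forecaster inferred that both forming bonds would still be long at the saddle point.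

The geometry of the saddle point comes first. The optimised structure has C6-C1 at 2.15 Å at the transition state; the forecast of 2.20 Å for C6-C1 was 0.05 Å too long, which counts as a hit. The other forming contact appears as N8-C2 at 2.41 Å. The forecast of 2.60 Å for N8-C2 was 0.19 Å too long. At the far end of the path stand C6-C1 at 1.50 Å at the product end of the path and N8-C2 at 1.45 Å.

How far have the bonds come by then? As a convention, charges are IAO charges and bond orders are Wiberg bond orders in the IAO basis, at B3LYP-D3(BJ)/def2-SVP. In the calculation, C6-C1 has made 34% of its change in bond order at the transition state, and N8-C2 has made 20% of its change in bond order. Across both, the two forming bonds have made 27% of their change in bond order on average. On the position of the saddle point along the path, the blind forecast that the transition state would be early holds: the saddle point is early.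

The energies remain. For all of them, barriers are counted from the separated molecules; unless something else is named they are given in free energy (harmonic, 1 atm), in the gas phase, at ωB97M-V/def2-TZVP//B3LYP-D3(BJ)/def2-SVP. The cost of deforming the two molecules is split unevenly: the electronic distortion energy of partner A at B3LYP-D3(BJ)/def2-SVP in the gas phase, 16.4 kcal/mol, is larger than that of partner B, 9.3 kcal/mol. Set against this cost is an electronic interaction energy of -14.2 kcal/mol between the two distorted partners at the transition state at B3LYP-D3(BJ)/def2-SVP in the gas phase. The ring closure itself comes with a reaction energy of -33.6 kcal/mol in free energy (harmonic, 1 atm) between the separate, relaxed molecules of the two sides at ωB97M-V/def2-TZVP//B3LYP-D3(BJ)/def2-SVP in the gas phase. The climb to the saddle point is a barrier in free energy (harmonic, 1 atm) above the separated molecules at ωB97M-V/def2-TZVP//B3LYP-D3(BJ)/def2-SVP in the gas phase that comes to 26.1 kcal/mol. Regarding this height, the blind forecast of 25.0 kcal/mol for the barrier in free energy (harmonic, 1 atm) above the separated molecules at ωB97M-V/def2-TZVP//B3LYP-D3(BJ)/def2-SVP in the gas phase was 1.1 kcal/mol too low, which counts as a hit.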